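`C[C:9](C)([S@@+:8](c1ccc(C#N)cc1)[CH2-:1])[CH3:4]>>N#Cc1ccc([S:8][CH3:1])cc1.C[C:9](C)=[CH2:4]`

`C[C:9](C)([S@@+:8]([CH2-:1])[c:5]1ccccc1Cl)[CH3:4]>>Clc1cccc[c:5]1[S:8][CH3:1].C[C:9](C)=[CH2:4]`

The two reactions drawn here belong to one class: read from left to right, each is an alpha',beta elimination of a free sulfonium ylide over five centres, the ylide carbon taking the beta hydrogen, giving an alkene and a sulfide.

In both reactions the reactant is a sulfonium ylide with the same core: S8 bears a formal positive charge and is bonded to three carbons, namely the methylene carbon C1 with its formal negative charge, the quaternary carbon C9 of a tert-butyl group, and one ring carbon of an aryl group. C9 carries two methyl groups and a third methyl carbon, C4, which holds the migrating hydrogen H4. The bond changes are common to the 4-cyanophenyl member and the 2-chlorophenyl member: H4-C1 forms, H4-C4 breaks, C9-S8 breaks, and C4-C9 rises to a double bond. The one group that differs is the aryl group, which sits directly on S8, an atom that loses a bond. The 4-cyanophenyl member has a cyano group on the ring carbon para to S8. The 2-chlorophenyl member has a chlorine atom on the ring carbon next to C5, the ring carbon attached to S8. Each reaction gives isobutene, with C4 and C9 as its double-bonded carbons, and a methyl aryl sulfide in which C1, now a methyl carbon bearing the former H4, remains on S8.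

Every barrier below is an electronic energy in the gas phase; a barrier means, for both members, the height above the reactant at its lowest located minimum; one set of geometries, from B3LYP-D3(BJ)/def2-SVP, serves both levels; which barrier is the lower is said only for gaps over 1.0 kcal/mol. At B3LYP/def2-SVP the calculation gives 9.3 kcal/mol for the 4-cyanophenyl member and 8.1 kcal/mol for the 2-chlorophenyl member: the 2-chlorophenyl member has the lower barrier, by 1.2 kcal/mol. The 4-cyanophenyl member's barrier stands at 9.5 kcal/mol and the 2-chlorophenyl member's at 8.5 kcal/mol at B3LYP-D3(BJ)/def2-SVP: the two lie 1.0 kcal/mol apart, too close to call. Between B3LYP/def2-SVP and B3LYP-D3(BJ)/def2-SVP the two barriers move by +0.2 kcal/mol (the 4-cyanophenyl member) and +0.4 kcal/mol (the 2-chlorophenyl member); the gap, the 2-chlorophenyl member's barrier less the 4-cyanophenyl member's, goes from -1.2 kcal/mol to -1.0 kcal/mol: a move of 0.2 kcal/mol. Over 40 counted pairs, made of 33 reactions of this class, a single barrier moves by a median of 0.6 kcal/mol, the gap of a pair by a median of 0.4 kcal/mol, signs left aside; eight of ten gaps stay within 0.8 kcal/mol; among the 29 pairs with a called gap at B3LYP/def2-SVP the order is the same at B3LYP-D3(BJ)/def2-SVP for 21, the other way round for none and too close to call for 8; this pair is one of those counted. For a further pair of this class, take the gap at B3LYP/def2-SVP as the estimate of the gap at B3LYP-D3(BJ)/def2-SVP, usually to within 0.8 kcal/mol; the barriers themselves move somewhat further: 0.6 kcal/mol in the median against 0.4 kcal/mol, less than twice as far; how true either level is lies outside these numbers. For this pair the gap's move is 0.2 kcal/mol: within the 0.8 kcal/mol that covers eight cases of ten; the pair's order, called at B3LYP/def2-SVP, comes too close to call at B3LYP-D3(BJ)/def2-SVP.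

How often such an estimate holds was counted on some computed cases of the class; for further cases it may hold less often.

Outside that comparison, on the same geometries, the more reliable ωB97M-V/def2-TZVP gives barriers of 19.3 kcal/mol for the 4-cyanophenyl member and 19.2 kcal/mol for the 2-chlorophenyl member.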